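Bonds first, on this step: `CC[C@@]1(Cc2ccccc2)OS(=O)(=O)C[C:3]1=[O:4].[RuH2:5]<-1<-2(<-[NH:1](CC[P]1(C(C)C)C(C)C)CC[P]2(C(C)C)C(C)C)<-[C-]#[O+]>>CC[C@@]1(Cc2ccccc2)OS(=O)(=O)C[C@@H:3]1[O-:4].[RuH+:5]<-1<-2(<-[C-]#[O+])<-[NH:1](CC[P]1(C(C)C)C(C)C)CC[P]2(C(C)C)C(C)C`. As drawn, C3-H5 forms while Ru5-H5 breaks. As drawn, the step is a hydride transfer from ruthenium to a carbonyl carbon, which gives an ion pair.

The two partners are a ruthenium hydride complex and a ketone whose carbonyl, C3 and O4, belongs to a ring that also holds a sulfonate ester. The source of both geometries and energies is a neural network potential named OrbMol v2. Now to the metal. The ligands of Ru5 at the start include carbon monoxide and an amine pincer with two diisopropylphosphino arms. Ru5 also carries a second hydride beside H5, and that one stays put in the drawing. N1 is an amine with its own hydrogen, H1. On the ketone side, the ring carbon next to C3 carries an ethyl group and a benzyl group, and the sulfonate oxygen sits on that same carbon. This is a single step of the cycle, from a complex treated as already formed.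

The drawing leaves a few things open. How far has H5 travelled at the top, and does N1-H1 take any part there? Does H5 lose all contact with Ru5 by the finish? Where does H1 end up? What does the crossing cost?

The two molecules lie together as a single complex at the start. No bond lengths are given for the start and the end, as too few were checked.

C3-H5 is 1.74 Å at the top, and at the top Ru5-H5 stands at 1.78 Å. The angle Ru5-H5-C3 is 144° at the top. The carbonyl is still there to read: O4-C3 is 1.23 Å at the top. On the amine side, N1-H1 stands at 1.03 Å at the top, and O4···H1 is 1.93 Å at the top. The angle N1-H1-O4 measures 150° at the top. Ru5-N1 is 2.19 Å at the top.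

At the end H5 still bridges to Ru5, though no bond is drawn. H1 stays on N1, and at the end it holds O4 in an ion pair, and its own move was not followed. In the drawing, C3 now bears the former H5 and has a defined configuration, O4 carries the negative charge, and the ruthenium complex carries the positive one.

OrbMol v2 approximates ωB97M-V/def2-TZVPD, and a small network taught at this level on like steps corrected its electronic energies. Zero-point energy is missing from the electronic energies, while a hydrogen moves in this step. Gas-phase electronic energy is meant, counted from the starting minimum. The crossing carries a 10.7 kcal/mol barrier. Just one starting arrangement and conformer of the partners was followed. The end lies 1.2 kcal/mol above the start, and the ion pair faces a barrier of 9.5 kcal/mol for the way back.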